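`COC(OC)[C@:2]1(C(F)(F)F)[CH2:5][C:7](=O)[O:3]1`

Two groups sit on C2 of the reactant, a trifluoromethyl group and a dimethoxymethyl group, and the reaction as drawn is `COC(OC)[C@:2]1(C(F)(F)F)[CH2:5][C:7](=O)[O:3]1>>COC(OC)[C:2](C(F)(F)F)=[O:3].O=[C:7]=[CH2:5]`. As drawn, from left to right, this step is a [2+2] cycloreversion of a beta-lactone to a ketene and a carbonyl compound. The reactant holds a four-membered ring of C2, C5, C7 and O3. C2 bears no hydrogen and is drawn as a stereocentre. Its ring neighbours are C5, a methylene carbon with two hydrogens, and O3, the ring oxygen. C7, bonded to both C5 and O3, is the carbonyl carbon of the lactone. Two bonds break: C5-C2 and O3-C7. C5-C7 rises to a double bond. Its two carbons are the carbons of the ketene `C=C=O`. C2-O3 rises to a double bond. These two atoms are the carbonyl group of the second product, the ketone `COC(OC)[C:2](C(F)(F)F)=[O:3]`, in which the carbonyl carbon bears the trifluoromethyl group and the dimethoxymethyl group. In this ketone, C2 is a stereocentre no longer. A solvent model enters by single points alone, on the geometries optimised in the gas phase; barriers are heights above the reactant at its lowest located minimum; barriers are told in electronic energy, at B3LYP-D3(BJ)/def2-SVP. From a conductor-like polarizable continuum model of acetonitrile to the SMD (solvation model based on density) continuum model of acetonitrile this step's barrier goes from 51.2 kcal/mol to 52.0 kcal/mol, and the shift is +0.8 kcal/mol. In the class as counted, 167 steps, the same change of model shifts the barrier by +0.5 kcal/mol in the median, and by +0.3 kcal/mol to +0.8 kcal/mol in eight of ten; this step belongs to those counted and lies at the upper edge of that span. For a further step that belongs to this class, to get the barrier in the SMD model of acetonitrile, add 0.5 kcal/mol to the one in the conductor-like model of acetonitrile, plus or minus 0.3 kcal/mol, the span's greatest distance from the median; no error of a continuum model is in that margin, only the spread of the shift; with 0.3 kcal/mol of margin on 0.5 kcal/mol, eight cases of ten share the sign of the shift, while its size runs from +0.3 kcal/mol to +0.8 kcal/mol. On the present step 51.2 kcal/mol plus 0.5 kcal/mol comes out at 51.7 kcal/mol, beside 52.0 kcal/mol computed in the SMD model of acetonitrile; the gap, 0.3 kcal/mol, lies inside the margin; without the 0.5 kcal/mol of the rule the gap is 0.8 kcal/mol.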